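`c1ccc(C[S:6][O:1][CH2:2][C:8]#[CH:7])cc1`

A benzyl group sits on sulfur S6 and a propargyl group on oxygen O1 in the structure on the left of the step as drawn: `c1ccc(C[S:6][O:1][CH2:2][C:8]#[CH:7])cc1>>c1ccc(C[S@:6]([CH:7]=[C:8]=[CH2:2])=[O:1])cc1`. As drawn, from left to right, this step is a [2,3]-sigmatropic rearrangement of a propargylic sulfenate to an allenyl sulfoxide. The reactant, `[CH:7]#[C:8][CH2:2][O:1][S:6]Cc1ccccc1`, has a divalent S6, bonded to the benzylic carbon and to O1. O1 in turn carries the methylene carbon C2, C2 is joined to the alkyne carbon C8, and C8 is triple-bonded to the terminal carbon C7, which bears one hydrogen. S6, O1, C2, C8 and C7 form an open chain with S6 and C7 at its ends. The product, `[CH2:2]=[C:8]=[CH:7][S@:6](=[O:1])Cc1ccccc1`, is a sulfoxide drawn with one configuration at the stereocentre S6, which bears the benzylic carbon, O1 and C7. C7 is now one end of an allenyl group and bears one hydrogen, C8 is the central carbon of that group with no hydrogen, and C2 is its methylene end. C7-S6 is the new bond, joining the two ends of the chain. C2-O1 is gone, and sulfur is the sole partner of O1. O1-S6 rises to a double bond, and C8-C2 rises to a double bond. C7-C8, triple on the left, is a double bond on the right.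
The energies are electronic, in the gas phase; by reaction energy is meant the difference between the reactant and the product, each at its lowest located minimum; both levels are run on one set of geometries, from B3LYP-D3(BJ)/def2-SVP. From B3LYP-D3(BJ)/def2-SVP to ωB97M-V/def2-TZVP this step's reaction energy goes from 2.3 kcal/mol to -4.5 kcal/mol; that is a shift of -6.8 kcal/mol; the reaction energy's sign turns between the two levels. For this class (89 counted steps), shifts run from -9.2 kcal/mol to -6.7 kcal/mol in eight cases of ten, with a median of -7.8 kcal/mol; this step, one of those counted, lies inside that span. Given a further step of the class, its reaction energy at B3LYP-D3(BJ)/def2-SVP less 7.8 kcal/mol stands for the one at ωB97M-V/def2-TZVP, usually to within 1.4 kcal/mol (how far the span above reaches from its median); the margin tells how well the one level can stand in for the other in this class, not how accurate either is. For this step the rule yields 2.3 kcal/mol less 7.8 kcal/mol, that is -5.5 kcal/mol, where ωB97M-V/def2-TZVP gives -4.5 kcal/mol, a gap of 1.0 kcal/mol, inside the margin.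

How often such an estimate holds was counted on some computed cases of the class; for further cases it may hold less often.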